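The reaction as drawn is `C[N-:3][N+:8]#[C:7]c1ccc(F)cc1.N#CC[N:1]=[CH2:4]>>C[N:3]1[N:8]=[C:7](c2ccc(F)cc2)[N:1](CC#N)[CH2:4]1`. In `C[N-:3][N+:8]#[C:7]c1ccc(F)cc1`, the chain of reacting atoms runs N3, N8, C7. N3 carries a methyl group and the formal negative charge, N8 sits in the middle with the formal positive charge, and C7 carries a phenyl ring with fluorine in the para position. N8 and C7 are drawn with a triple bond between them. In `[CH2:4]=[N:1]CC#N`, N1 carries a cyanomethyl group and is double-bonded to C4, a methylene end. As drawn, from left to right, this step is a 1,3-dipolar cycloaddition of a nitrile imine to an imine. Two bonds form: C7-N1 joins the aryl-bearing carbon to the imine nitrogen, and N3-C4 joins the methyl-bearing nitrogen to the methylene carbon. N1-C4 drops to a single bond, and C7-N8 is drawn double on the product side. The product, `C[N:3]1[CH2:4][N:1](CC#N)[C:7](c2ccc(F)cc2)=[N:8]1`, holds a five-membered ring made of N3, N8, C7, N1 and C4. The cyano group and the fluorine stand outside that ring.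

What the structures leave open is where the transition state lies, how high it stands and how the two new bonds look along the way. For the numbers that follow, unless the sentence names something else, read every energy as electronic energy at B3LYP-D3(BJ)/def2-SVP in the gas phase and every barrier as measured from the complex of the two partners. Throughout, the bond orders are of Wiberg's kind, in the IAO basis. In the calculation, the path has a single stage.

Where on the path does the transition state lie? The transition state comes at 43% of the stretch of the path in which the bonds change. Judged by how far the bond changes have come at the transition state, 23% on average (under 40% early, over 60% late), the transition state is early; the per cent of the stretch says where it lies on the way, which is another measure. How far apart do C7 and N1, and N3 and C4, stand at that point? 43% of the way along the stretch of the path in which the bonds change, the electronic energy at B3LYP-D3(BJ)/def2-SVP in the gas phase lies 7.5 kcal/mol above the complex of the two partners; C7-N1 measures 2.32 Å (bond order 0.20), N3-C4 measures 2.22 Å (0.28). How high is the climb to that saddle point? The calculation puts it at a 7.5 kcal/mol barrier above the complex of the two partners, in electronic energy at B3LYP-D3(BJ)/def2-SVP in the gas phase, with a 9.8 kcal/mol barrier above the complex of the two partners, in electronic energy at ωB97M-V/def2-TZVP//B3LYP-D3(BJ)/def2-SVP in the gas phase beside it.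

What do C7-N1 and N3-C4 look like past the saddle point? 76% of the way along the stretch of the path in which the bonds change, the electronic energy at B3LYP-D3(BJ)/def2-SVP in the gas phase lies 10.1 kcal/mol below the complex of the two partners; C7-N1 measures 1.88 Å (bond order 0.68), N3-C4 measures 1.79 Å (0.74). The path goes on beyond the point at 76% of that stretch: the energy there is still 43.2 kcal/mol above the minimum at the product end of the path. For the whole step, the calculation arrives at a -53.3 kcal/mol reaction energy between the minima at the two ends of the path, in electronic energy at B3LYP-D3(BJ)/def2-SVP in the gas phase.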